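`Fc1cccc(-c2ccc[n:4][c:5]2[N:2]=[N+:6]=[N-:1])c1`

At the reactant end of the path stands a pyridine ring with two groups on neighbouring carbons: an azide chain of three nitrogen atoms on C5 and a fluorinated phenyl ring on the next ring carbon. The reaction as drawn is `Fc1cccc(-c2ccc[n:4][c:5]2[N:2]=[N+:6]=[N-:1])c1>>Fc1cccc(-c2ccc[n:4]3[n:1][n:6][n:2][c:5]23)c1`. The step drawn here, read from left to right, is an azide-tetrazole ring closure. The chain runs from C5 through N2 and N6 to the terminal atom N1, and N4 is the ring nitrogen bonded to C5. The drawing places the fluorine atom meta to the bond that joins the two rings. These two rings stay joined on both sides of the arrow, and the phenyl ring holds none of the labels. In the reactant, N1 and N4 are two atoms with no bond between them. The one bond that the drawing shows as new is N4-N1, and it closes a ring. The product, `Fc1cccc(-c2ccc[n:4]3[n:1][n:6][n:2][c:5]23)c1`, has a five-membered ring fused to the six-membered ring of the pyridine. That new ring contains N4, N1, N6, N2 and C5, and it shares N4 and C5 with the pyridine ring.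

The level is B3LYP-D3(BJ)/def2-SVP in the gas phase and the energies are given in electronic energy, unless something else is named; a barrier is counted from the minimum at the reactant end of the path. The bond orders are of Wiberg's kind, in the IAO basis. As drawn, the reactant has a positive formal charge on N6 and a negative one on N1, and the product has neither. The pair of atoms to look at along the path is N4 and N1, the two ends of the new bond. At 27% of the stretch of the path in which the bonds change the electronic energy at B3LYP-D3(BJ)/def2-SVP in the gas phase is 18.3 kcal/mol above the minimum at the reactant end of the path, with N4-N1 at 2.20 Å (bond order 0.24).

Where does the transition state lie? The transition state lies at 44% of the stretch of the path in which the bonds change. How high is the barrier to this ring closure? The calculation finds a barrier in electronic energy above the minimum at the reactant end of the path at B3LYP-D3(BJ)/def2-SVP in the gas phase that comes to 19.5 kcal/mol, and beside it stands a barrier in electronic energy above the minimum at the reactant end of the path at ωB97M-V/def2-TZVP//B3LYP-D3(BJ)/def2-SVP in the gas phase that comes to 19.6 kcal/mol. Is the transition state early or late? Judged by how far the bond changes have come, the transition state is early. In how many stages do the bonds change? Along the path the bonds change in one stage. Where is N4-N1 half changed? N4-N1 is half changed at 60% of the stretch of the path in which the bonds change.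

N4 and N1 are again the atoms to look at. At 73% of the stretch of the path in which the bonds change the electronic energy at B3LYP-D3(BJ)/def2-SVP in the gas phase is 14.7 kcal/mol above the minimum at the reactant end of the path, with N4-N1 at 1.70 Å (bond order 0.78). At 73% of that stretch the path is not yet at its end: the energy there lies 16.0 kcal/mol above the minimum at the product end of the path. The step has a reaction energy of -1.3 kcal/mol in electronic energy between the minima at the two ends of the path at B3LYP-D3(BJ)/def2-SVP in the gas phase.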